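`Fc1ccc([N:6]=[N+:7]=[N-:5])cc1.CCC[C:4]#[N:2]`

I start with a ring of five atoms: N6, N7, N5, N2 and C4. I want to see where each one comes from, so I write the reaction down: `Fc1ccc([N:6]=[N+:7]=[N-:5])cc1.CCC[C:4]#[N:2]>>CCC[c:4]1[n:6](-c2ccc(F)cc2)[n:7][n:5][n:2]1`. The step drawn here, read from left to right, is a 1,3-dipolar cycloaddition of an organic azide to a cyano group.

I read the left side. N6 carries the fluorinated benzene ring. N7 stands between N6 and N5 and bears the positive formal charge. N5 bears the negative one. C4 carries a chain of three carbons and is joined to N2 by a triple bond. On the right side, N6 is bonded to C4 and N5 is bonded to N2. Two bonds form: N6-C4 and N5-N2. The three nitrogens of the azide and the two atoms of the cyano group now make one ring.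

That leaves my questions. How high is the barrier? From where do I count it? What happens to the number when I change the level? Where does the step end?

I need an energy now. Here the level is ωB97M-V/def2-TZVP//B3LYP-D3(BJ)/def2-SVP in the gas phase, energies are told in electronic energy and a barrier is measured from the separated molecules, save where something else is named. For the saddle point on the way to this ring, the calculation gives a 26.7 kcal/mol barrier at ωB97M-V/def2-TZVP//B3LYP-D3(BJ)/def2-SVP in the gas phase, in electronic energy, above the separated molecules.

Next, the starting point. The two partners can also meet in a complex, and that minimum is a zero of its own. My second number for the same saddle point is a 31.8 kcal/mol barrier at ωB97M-V/def2-TZVP//B3LYP-D3(BJ)/def2-SVP in the gas phase, in electronic energy, above the complex of the two partners.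

I want the distance between the two zeros, and I take it at the level of the geometry. Counted from the complex of the two partners the barrier in electronic energy at B3LYP-D3(BJ)/def2-SVP in the gas phase is 6.0 kcal/mol higher than counted from the separated molecules. Keep basis-set superposition in mind: with a double-zeta basis, partners that sit close use each other's basis functions, so the complex and the saddle point both come out a few kcal/mol too low relative to the separated molecules.

Now I keep the structures and change the level. One set of structures, the saddle point and the minima on both sides as optimised at B3LYP-D3(BJ)/def2-SVP, gives a barrier in electronic energy above the separated molecules in the gas phase of 22.0 kcal/mol at B3LYP-D3(BJ)/def2-SVP, 20.4 kcal/mol at B3LYP-D3(BJ)/6-31G(d), 26.7 kcal/mol at ωB97X-D/6-311+G(d,p), 25.2 kcal/mol at ωB97X-D/def2-SVP and 26.7 kcal/mol at ωB97M-V/def2-TZVP. I take the shifts one at a time. With B3LYP-D3(BJ)/def2-SVP as the reference, B3LYP-D3(BJ)/6-31G(d)//B3LYP-D3(BJ)/def2-SVP gives a barrier, counted from the separated molecules, that is 1.6 kcal/mol lower, in electronic energy in the gas phase. I move to the other functional. With B3LYP-D3(BJ)/def2-SVP as the reference, ωB97X-D/def2-SVP//B3LYP-D3(BJ)/def2-SVP gives a barrier, counted from the separated molecules, that is 3.2 kcal/mol higher, in electronic energy in the gas phase. I enlarge the basis for that functional. With B3LYP-D3(BJ)/def2-SVP as the reference, ωB97X-D/6-311+G(d,p)//B3LYP-D3(BJ)/def2-SVP gives a barrier, counted from the separated molecules, that is 4.7 kcal/mol higher, in electronic energy in the gas phase.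

Solvent comes last, and I take one medium at a time. Going from the gas phase to a conductor-like polarizable continuum model of acetonitrile at B3LYP-D3(BJ)/def2-SVP, in electronic energy, raises the barrier, counted from the separated molecules, by 1.6 kcal/mol. I switch the model for the same medium. Going from the gas phase to the SMD (solvation model based on density) continuum model of acetonitrile at B3LYP-D3(BJ)/def2-SVP, in electronic energy, moves the barrier, counted from the separated molecules, by 0.3 kcal/mol: the two values count as about the same. Then I turn to the second medium. Going from the gas phase to a conductor-like polarizable continuum model of toluene at B3LYP-D3(BJ)/def2-SVP, in electronic energy, moves the barrier, counted from the separated molecules, by 1.0 kcal/mol: the two values count as about the same. Again I switch the model. Going from the gas phase to the SMD (solvation model based on density) continuum model of toluene at B3LYP-D3(BJ)/def2-SVP, in electronic energy, moves the barrier, counted from the separated molecules, by 0.2 kcal/mol: the two values count as about the same.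

Last question: where does the step lead? The step has a reaction energy of -24.0 kcal/mol at ωB97M-V/def2-TZVP//B3LYP-D3(BJ)/def2-SVP in the gas phase, in electronic energy, between the minima at the two ends of the path. It also has a reaction energy of -20.9 kcal/mol at B3LYP-D3(BJ)/def2-SVP in the gas phase, in electronic energy, between the minima at the two ends of the path.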